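`FC(F)(F)[C:6]#[N+:8][O-:7].C/[CH:9]=[N:4]/c1ccccc1`

Five atoms make up the ring in which the bonds change at the saddle point: C6, N8, O7, C9 and N4, in that order, with N4 joined back to C6. Written out with those labels, the reaction is `FC(F)(F)[C:6]#[N+:8][O-:7].C/[CH:9]=[N:4]/c1ccccc1>>C[C@@H:9]1[O:7][N:8]=[C:6](C(F)(F)F)[N:4]1c1ccccc1`.

The step drawn here, read from left to right, is a 1,3-dipolar cycloaddition of a nitrile oxide to an imine.

The left-hand partner, `FC(F)(F)[C:6]#[N+:8][O-:7]`, is the nitrile oxide. Its chain runs from C6 through N8 to O7. C6 carries a trifluoromethyl group and is triply bonded to N8; N8 has a formal plus charge and a single bond to O7, and O7 has the formal minus charge. The other partner, `C/[CH:9]=[N:4]/c1ccccc1`, is the imine, with no formal charges as drawn. C9 carries a methyl group and one hydrogen and is doubly bonded to N4, and N4 carries a phenyl group.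

Reading across the arrow, two bonds form: C6-N4 joins the nitrile carbon to the imine nitrogen, and O7-C9 joins the oxygen to the imine carbon. No bond breaks. C6-N8 drops from a triple to a double bond, and N4-C9 drops to a single bond. O7-N8 is drawn as a single bond on both sides of the arrow.

The product, `C[C@@H:9]1[O:7][N:8]=[C:6](C(F)(F)F)[N:4]1c1ccccc1`, is a five-membered ring of O7, N8, C6, N4 and C9, and both formal charges are gone. C6 now bears the trifluoromethyl group, N8 through a double bond, and N4. C9 is a stereocentre bearing the methyl group, hydrogen, O7 and N4, drawn as one enantiomer. N4 bears the phenyl group, C6 and C9.

B3LYP-D3(BJ)/def2-SVP for energies, geometries and harmonic frequencies alike, ideal gases at 298.15 K and 1 atm each; in this class two molecules meet at the saddle point, and barriers count from the separated molecules. The Gibbs free energy of activation is the electronic barrier plus the changes in zero-point energy and thermal enthalpy, plus the entropy term, which is minus the temperature times the change in entropy. A correction of +14.3 kcal/mol leads from 2.0 kcal/mol in electronic energy to 16.3 kcal/mol in free energy. The entropy term alone comes to +14.0 kcal/mol: at the saddle point two molecules move as one unit, and free motion has turned into vibration. 57 reactions of the class are counted: their median correction is +13.4 kcal/mol, and four of five run from +11.7 kcal/mol to +14.5 kcal/mol; here it lies inside that range. What to try on a further reaction of the class: add 13.4 kcal/mol, allow a margin of 1.7 kcal/mol; at least four cases in five stayed inside that. For this reaction the sum is 15.4 kcal/mol, the computed barrier 16.3 kcal/mol: a gap of 0.9 kcal/mol, inside the margin.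

How often such an estimate holds was counted on some computed cases of the class; for further cases it may hold less often.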